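Notes for later. Start at the reactant end of the path, with every bond still as it stands on the left of `C[N-:4][N+:1]#[C:5]C(F)(F)F.C[C:8]#[C:3]C=O>>C[n:4]1[n:1][c:5](C(F)(F)F)[c:8](C)[c:3]1C=O`. As drawn, from left to right, this step is a 1,3-dipolar cycloaddition of a nitrile imine to an alkyne.

Left side, molecule one: the nitrile imine `C[N-:4][N+:1]#[C:5]C(F)(F)F`. Its reacting part is a chain of three atoms, N4, N1 and C5. N4 carries the negative formal charge and bears a methyl group. N1, in the middle, carries the positive formal charge and bears no group at all. C5 is joined to N1 by a triple bond as drawn, and it bears the trifluoromethyl group, so three fluorines sit on the carbon directly attached to C5.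

Molecule two: the alkyne `C[C:8]#[C:3]C=O`. Its triple bond runs between C8 and C3. C8 bears a methyl group. C3 bears the aldehyde group, so a carbonyl carbon stands directly next to a reacting atom. Neither C8 nor C3 bears a hydrogen.

Now pair the atoms up by their labels. The chain ends are N4 and C5, and the alkyne carbons are C8 and C3. Two bonds form: C5-C8 and N4-C3. So the carbon with the trifluoromethyl group meets the carbon with the methyl group, and the nitrogen with the methyl group meets the carbon with the aldehyde group. Nothing breaks as drawn.

The product is the pyrazole `C[n:4]1[n:1][c:5](C(F)(F)F)[c:8](C)[c:3]1C=O`. Walk its ring: N4, N1, C5, C8, C3, and back to N4. Going round, the groups are methyl on N4, nothing on N1, trifluoromethyl on C5, methyl on C8 and aldehyde on C3. Each group stays on the atom that bore it on the left, and the formal charges are gone from the drawing.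

Three bonds stay in place and end up as ring bonds: N1-N4, C5-N1 and C8-C3. C5-N1 and C8-C3 are the two triple bonds of the left side. In the computed bond orders, all three go down from one end of the path to the other.

At the saddle point, the reacting atoms N4, N1, C5, C8 and C3 form a ring of five atoms.

How far a bond has come means the share that it has made of its change in Wiberg bond order between the path's two ends; energies are electronic, at B3LYP-D3(BJ)/def2-SVP, in the gas phase, counted from the complex of the two partners. 6.6 kcal/mol up to the saddle point, -111.2 kcal/mol from end to end of the path. The saddle point has C5-C8 at 2.21 Å (bond order 0.28) and N4-C3 at 2.67 Å (bond order 0.12). There the two forming bonds have come 15% of their way on the mean; in its class, 149 steps computed alike, the median is 15% and eight of ten lie between 13% and 17%: this step lies inside that span. Of these steps the half with a reaction energy of -107.9 kcal/mol or under has its saddle points at a median of 14%, the other half at 16%: in this class the two halves do not part clearly; this step is of the more downhill half. Beside two other classes computed alike, from the most downhill on, each with its median reaction energy and the median of how far the bonds have come at its saddle points: this step's class, 149 steps: -107.9 kcal/mol, 15%; a Claisen-type [3,3]-sigmatropic rearrangement of an allyl vinyl or allyl aryl ether, sulfide or amine, 2,117 steps: -16.3 kcal/mol, 44%; a 1,5-electrocyclisation of a vinyldiazo compound to a 3H-pyrazole, 58 steps: -2.4 kcal/mol, 41%. At the more reliable ωB97M-V/def2-TZVP the median reaction energy for the 1,5-electrocyclisation of a vinyldiazo compound to a 3H-pyrazole would be about -9 kcal/mol in place of -2.4 kcal/mol.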